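We start at the reactant end of the path, before any bond has started to change. The step as drawn is `C[C+]([CH:8]=[CH2:4])[C:9](C(C)(C)C)=[CH2:5]>>CC1=[C:9](C(C)(C)C)[CH2:5][CH2:4][CH+:8]1`. The step drawn here, read from left to right, is a 4 pi electrocyclic ring closure of a pentadienyl cation.

The reactant, `C[C+]([CH:8]=[CH2:4])[C:9](C(C)(C)C)=[CH2:5]`, is an open chain of five carbons with the formal positive charge on the middle one. That middle carbon carries a methyl group, and its two chain neighbours are C8 and C9. C8 bears one hydrogen and no other group, and it is double-bonded to the methylene end C4. C9 bears a tert-butyl group and is double-bonded to the other methylene end, C5. The two arms of the chain therefore differ at one position: the carbon next to C4 holds a hydrogen, and the carbon next to C5 holds the tert-butyl group. The two atoms that have to meet, C4 and C5, each carry two hydrogens and no other substituent.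

The product, `CC1=[C:9](C(C)(C)C)[CH2:5][CH2:4][CH+:8]1`, is a five-membered carbocycle. Going round the ring, the atoms are the methyl-bearing carbon, C9, C5, C4 and C8, and C8 is joined back to the methyl-bearing carbon. The drawn structures give three changes in the bonds between labelled atoms. C4-C5 forms, and it is the one new bond of the step. C4-C8 drops to a single bond. C9-C5 drops to a single bond as well. As drawn, the remaining double bond of the product stands between C9 and the methyl-bearing carbon, so the tert-butyl group now sits on a ring alkene carbon, and the methyl group on the other. The formal positive charge has moved from the middle carbon of the chain to C8, which keeps its one hydrogen. C4 and C5 are now adjacent ring methylene groups.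

The drawn structures fix the connectivity at the two ends of the path, and the position of the saddle point between those ends is a matter for the calculation.

A bond's progress is the share made of its change in Wiberg bond order from end to end of the path; the energies, electronic, in the gas phase, at B3LYP-D3(BJ)/def2-SVP, count from the minimum at the reactant end of the path. The step has a barrier of 4.5 kcal/mol and a reaction energy of -30.7 kcal/mol. The saddle point has C4-C5 at 2.34 Å (bond order 0.31). At the saddle point the forming bond has come 25% of its way; its class, 55 steps computed alike, has a median of 29%, with eight of ten from 20% to 44%: this step lies inside that span. Cut in two at their median reaction energy, -19.9 kcal/mol, these steps part so: the more downhill half has its saddle points at a median of 26%, the other half at 40%: in this class the bonds have come less far at the saddle points of the more downhill steps; this step is of the more downhill half. Beside two other classes computed alike, from the most downhill on, each with its median reaction energy and the median of how far the bonds have come at its saddle points: a Curtius rearrangement, 205 steps: -47.6 kcal/mol, 34%; this step's class, 55 steps: -19.9 kcal/mol, 29%; a [1,5]-sigmatropic shift of a silyl group around a cyclopentadiene ring, 209 steps: +1.8 kcal/mol, 51%. A next step of this step's class has 15 points to allow for around the class's median: eight of ten or more of its steps keep within that; less far the more downhill that next step is. At the more reliable ωB97M-V/def2-TZVP the median reaction energy for the Curtius rearrangement would be about -56 kcal/mol in place of -47.6 kcal/mol.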